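The reactant `[H]/N=[CH:1]/[O:5]/[C:7](=[CH:6]/C)NO` can be read from left to right. The carbon C1 bears a hydrogen, is doubly bonded to an imine nitrogen and is singly bonded to the oxygen O5. That oxygen is joined to C7, which carries a hydroxylamino group and is doubly bonded to C6. A methyl group and a hydrogen sit on C6. In the product `[H]/N=[CH:1]/[CH:6](C)[C:7](=[O:5])NO` the iminomethyl group stands on C6.

Which bonds must change? C6-C1 forms and C1-O5 breaks. C7-O5 rises to a double bond, and C6-C7 drops to a single bond. The reacting atoms C1, O5, C7 and C6 form a ring of four atoms at the transition state.

What would one expect from the structures alone? The forecaster reasoned that orbital overlap in such a four-membered shift would be poor. It pictured a transition state of largely ionic character, with positive character on C1 that the neighbouring imine nitrogen should support. The forecaster pictured O5, C7 and C6 as an enolate-like fragment that would attack C1 through C6. The forecaster expected the breaking of C1-O5 to come before the closing of C6-C1. It reasoned that the gas phase would give no help to charge separation, so the climb should exceed ordinary pericyclic ones. The forecaster thought that the gain of a carbonyl group and the push from nitrogen would keep the climb under the cost of full dissociation. The saddle point was expected midway, and the path was expected to pass through it with no intermediate.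

Two conventions come before the numbers. On energies, unless something else is named, an energy here is an electronic energy at B3LYP-D3(BJ)/def2-SVP in the gas phase, and a barrier is counted from the minimum at the reactant end of the path. On bonding, bond orders are Wiberg bond orders in the IAO basis.

Where do C1, C6 and O5 stand on the way up? In the calculation, at 26% of the stretch of the path in which the bonds change the electronic energy at B3LYP-D3(BJ)/def2-SVP in the gas phase is 29.2 kcal/mol above the minimum at the reactant end of the path, with C6-C1 at 2.28 Å (bond order 0.11), C1-O5 at 1.45 Å (0.88).

How high is the top? The path's summit corresponds to a barrier of 45.8 kcal/mol in electronic energy above the minimum at the reactant end of the path at B3LYP-D3(BJ)/def2-SVP in the gas phase. A second treatment on the same geometries yields a barrier of 47.4 kcal/mol in electronic energy above the minimum at the reactant end of the path at ωB97M-V/def2-TZVP//B3LYP-D3(BJ)/def2-SVP in the gas phase. The blind forecast of 38.0 kcal/mol for the barrier in electronic energy above the minimum at the reactant end of the path at B3LYP-D3(BJ)/def2-SVP in the gas phase came out 7.8 kcal/mol too low.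

Where along the path does that summit lie? The transition state lies at 52% of the stretch of the path in which the bonds change. On its position, the blind forecast that the transition state would be central holds: judged by how far the bond changes have come, the transition state is central.

The next thing to look at is the same pair of contacts beyond the summit, on the product side. There, at 74% of the stretch of the path in which the bonds change the electronic energy at B3LYP-D3(BJ)/def2-SVP in the gas phase is 28.8 kcal/mol above the minimum at the reactant end of the path, with C6-C1 at 1.85 Å (bond order 0.79), C1-O5 at 1.93 Å (0.21).

Do the two bonds change one after the other? The computed bond orders show that C1-O5 and C6-C1 are about equally far along at the transition state. Now the sequence: the blind forecast that C1-O5 would change before C6-C1 along the path stays open: the calculation does not settle it.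

Does anything interrupt the path between its two ends? The forecast that the path would run in one stage holds: the path has a single stage.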